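Study notes, for later. What the forecaster could see: the two structures, the bonds that change, the level, the medium and the question asked. What it could not see: any number from the calculation.

The step as drawn: `Br[C:5]([CH:4]=[CH2:8])=[CH2:9].C/[N:1]=[CH:2]/c1cccnc1>>C[N:1]1[CH2:8][CH:4]=[C:5](Br)[CH2:9][C@@H:2]1c1cccnc1`. The step drawn here, read from left to right, is a hetero-Diels-Alder reaction of a diene with a heterodienophile. Partner A is `[CH2:8]=[CH:4][C:5](=[CH2:9])Br`, which bears C4, C5, C8 and C9, and partner B is `C/[N:1]=[CH:2]/c1cccnc1`, which bears N1 and C2.

Reading the drawing first. In partner A the bromine stands on C5, C4 links C5 to the terminal carbon C8, and C9 is the other terminal carbon. In partner B, N1 carries a methyl group and is doubly bonded to C2, and C2 carries the pyridyl ring. C9-C2 forms and C8-N1 forms, so a six-membered ring closes through N1, C8, C4, C5, C9 and C2. C2-N1 drops to a single bond, C4-C8 and C9-C5 drop to single bonds, and C5-C4 rises to a double bond. The methyl group and the pyridyl ring stay where they were, and the bromine stays on C5, now on the ring double bond.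

The forecaster reasoned that C2 was the electrophilic end of the imine, with the pyridyl ring drawing electron density away. It reasoned that the methyl-bearing nitrogen was the nucleophilic end and a poor acceptor. The forecaster expected the bromine on C5 to concentrate nucleophilic character at C9. The forecaster concluded that C9 should pair with C2 and that this contact should be the tight one at the transition state. The forecaster expected C8-N1 to stay long there because nitrogen should be reluctant to bond to the less activated end. On the energy side, the forecaster reasoned that a neutral imine with no acid or metal to polarise it would pay a clear electronic price. It reasoned that joining two molecules would add an entropic penalty at room temperature. It guessed a free-energy barrier from those two costs. The forecaster concluded that the transition state would be central because one bond should be formed and the other still open.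

Now the calculation. The path runs in one stage, and the saddle point on it has a single imaginary frequency of 474i cm-1. Of the stretching of the two forming bonds in the imaginary mode, C8-N1 makes up 92%.

Start with the carbon-carbon contact. The optimised structure has C9-C2 measuring 2.69 Å at the transition state. The forecast of 2.12 Å for C9-C2 turned out 0.57 Å too short.

The carbon-nitrogen contact is next, with C8-N1 measuring 1.85 Å. The forecast of 2.50 Å for C8-N1 turned out 0.65 Å too long. For scale, the path finishes with C9-C2 measuring 1.54 Å at the product end of the path and C8-N1 measuring 1.46 Å.

How far have the bonds come? The charges are IAO charges and the bond orders are of Wiberg's kind, in the IAO basis, at B3LYP-D3(BJ)/def2-SVP. The bond order of C9-C2 at the transition state, 0.18, is smaller than that of C8-N1, 0.54. C9-C2 stands at 18% of its change in bond order at the transition state, and C8-N1 stands at 53% of its change in bond order. The two forming bonds have made 36% of their change in bond order on average. The blind forecast that the transition state would be central does not hold: the transition state is early.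

As for the sequence, along the path C8-N1 changes before C9-C2, with a synchronicity of 0.51 at the transition state. The old imine bond shows a C2-N1 bond order of 1.54 at the transition state. Within partner A the same point has a C5-C4 bond order of 1.31, a C4-C8 bond order of 1.35 and a C9-C5 bond order of 1.62.

And the charge? Partner A has taken up 0.07 e of charge at the transition state, and partner B has given up 0.07 e of charge at the transition state. N1 starts with -0.26 e on N1 at the reactant end of the path and stands at -0.18 e on N1 at the transition state. C8 starts with -0.26 e on C8 at the reactant end of the path and stands at -0.16 e on C8 at the transition state.

On to the energies. Unless something else is named, barriers are counted from the separated molecules and given in free energy (harmonic, 1 M), in the gas phase, at ωB97M-V/def2-TZVP//B3LYP-D3(BJ)/def2-SVP. Splitting the electronic cost by partner: the 19.7 kcal/mol of electronic energy to distort partner A, the 4.9 kcal/mol of electronic energy to distort partner B and the electronic interaction energy of -10.3 kcal/mol between them add up to the barrier of 14.3 kcal/mol in electronic energy above the separated molecules at B3LYP-D3(BJ)/def2-SVP in the gas phase. The electronic distortion energy of partner B at B3LYP-D3(BJ)/def2-SVP in the gas phase, 4.9 kcal/mol, is smaller than that of partner A, 19.7 kcal/mol.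

Across the whole step the calculation gives a reaction energy that comes to -16.3 kcal/mol in free energy (harmonic, 1 M) between the separate, relaxed molecules of the two sides at ωB97M-V/def2-TZVP//B3LYP-D3(BJ)/def2-SVP in the gas phase.

Last comes the climb, with a barrier that comes to 34.6 kcal/mol in free energy (harmonic, 1 M) above the separated molecules at ωB97M-V/def2-TZVP//B3LYP-D3(BJ)/def2-SVP in the gas phase. The blind forecast of 33.0 kcal/mol for the barrier in free energy (harmonic, 1 M) above the separated molecules at ωB97M-V/def2-TZVP//B3LYP-D3(BJ)/def2-SVP in the gas phase turned out 1.6 kcal/mol too low, which counts as a hit.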